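What can be read off the drawing before any energy is asked for? The reactant `O=[C:9]1[O:4][CH2:3][C@@H:8]1c1ccoc1` is a four-membered ring lactone. C9 carries an exocyclic oxygen and is joined to O4 and to C8. C8 bears a furyl group and a hydrogen. C3 is a methylene group between O4 and C8. To reach `O=[C:9]=[CH:8]c1ccoc1` and `[CH2:3]=[O:4]`, C8-C3 breaks and O4-C9 breaks, while C8-C9 rises to a double bond and C3-O4 rises to a double bond.

What would one expect from that alone? The forecaster reasoned that two sigma bonds are traded for two pi bonds, a cost that relief of the small ring should offset only in part. It thought that the furyl group on C8 would conjugate with the new ketene and pull the product side down. The forecaster judged that the new carbonyl compound would be a poor energy sink, so it expected the fragmentation to cost energy overall. The forecaster argued that a four-centre fragmentation of this type should have a high-lying saddle point, and it expected the barrier to sit above the products and to be lowered somewhat by the furyl group.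

What has to be fixed before a number means anything? For what comes next, the level is ωB97M-V/def2-TZVP//B3LYP-D3(BJ)/def2-SVP in the gas phase and the energies are given in electronic energy, unless something else is named; a barrier is counted from the reactant at its lowest located minimum. The saddle point then stands at a barrier of 62.6 kcal/mol in electronic energy above the reactant at its lowest located minimum at ωB97M-V/def2-TZVP//B3LYP-D3(BJ)/def2-SVP in the gas phase. On the height of that climb, the blind forecast of 46.0 kcal/mol for the barrier in electronic energy above the reactant at its lowest located minimum at ωB97M-V/def2-TZVP//B3LYP-D3(BJ)/def2-SVP in the gas phase came out 16.6 kcal/mol too low. How do the two sides compare? Between them the calculation finds a 36.4 kcal/mol reaction energy in electronic energy between the separate, relaxed molecules of the two sides at ωB97M-V/def2-TZVP//B3LYP-D3(BJ)/def2-SVP in the gas phase. The blind forecast of 27.0 kcal/mol for the reaction energy in electronic energy between the separate, relaxed molecules of the two sides at ωB97M-V/def2-TZVP//B3LYP-D3(BJ)/def2-SVP in the gas phase came out 9.4 kcal/mol too low.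

Is the barrier one number once the geometries are kept? Across the methods, the barrier in electronic energy above the reactant at its lowest located minimum in the gas phase, always with the saddle point and the minima on both sides as optimised at B3LYP-D3(BJ)/def2-SVP, comes to 57.3 kcal/mol at B3LYP-D3(BJ)/def2-SVP, 55.0 kcal/mol at B3LYP-D3(BJ)/def2-TZVP, 64.2 kcal/mol at ωB97X-D/def2-TZVP and 62.6 kcal/mol at ωB97M-V/def2-TZVP. With the basis set changed alone, going from B3LYP-D3(BJ)/def2-SVP to B3LYP-D3(BJ)/def2-TZVP//B3LYP-D3(BJ)/def2-SVP, in electronic energy in the gas phase, lowers the barrier, counted from the reactant at its lowest located minimum, by 2.3 kcal/mol. With another functional, going from B3LYP-D3(BJ)/def2-SVP to ωB97X-D/def2-TZVP//B3LYP-D3(BJ)/def2-SVP, in electronic energy in the gas phase, raises the barrier, counted from the reactant at its lowest located minimum, by 6.9 kcal/mol.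

What does a surrounding medium do? For the one model of toluene, going from the gas phase to a conductor-like polarizable continuum model of toluene at B3LYP-D3(BJ)/def2-SVP, in electronic energy, moves the barrier, counted from the reactant at its lowest located minimum, by 0.8 kcal/mol, which counts as about the same; for the other, going from the gas phase to the SMD (solvation model based on density) continuum model of toluene at B3LYP-D3(BJ)/def2-SVP, in electronic energy, raises the barrier, counted from the reactant at its lowest located minimum, by 1.3 kcal/mol. Turning to acetonitrile, going from the gas phase to a conductor-like polarizable continuum model of acetonitrile at B3LYP-D3(BJ)/def2-SVP, in electronic energy, raises the barrier, counted from the reactant at its lowest located minimum, by 1.5 kcal/mol, and going from the gas phase to the SMD (solvation model based on density) continuum model of acetonitrile at B3LYP-D3(BJ)/def2-SVP, in electronic energy, raises the barrier, counted from the reactant at its lowest located minimum, by 2.1 kcal/mol.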